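Which bonds change, in what sequence and over how high a barrier in the reaction `C1CO[B:5]([CH2:1][C:2]#[CH:3])O1.C1CC1[CH:4]=[O:6]>>C1CO[B:5]([O:6][C@H:4](C2CC2)[CH:3]=[C:2]=[CH2:1])O1`?

The diol ring on boron has five members. B5 carries two ring oxygens and the methylene carbon C1. C1 stands next to C2, and C2 is joined by a triple bond to the terminal carbon C3, which bears one hydrogen. In the other partner C4 is the carbonyl carbon, double-bonded to O6 and bearing a cyclopropyl group and one hydrogen. As drawn, from left to right, this step is a propargylboration of an aldehyde, in which the far end of the triple bond takes the carbonyl carbon over a ring of six. C3-C4 forms, B5-O6 forms and C1-B5 breaks; O6-C4 drops to a single bond and C2-C1 rises to a double bond. The atoms C3, C2 and C1 end as a chain of two cumulated double bonds in `C=C=C[C@H](OB1OCCO1)C1CC1`.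

From the structures alone, one would expect a single concerted event with no intermediate. The forecaster reasoned that the electron flow would start with the attack of C3 on the activated carbonyl. It expected C3-C4 to change before C1-B5, and that C1-B5 would complete only as the cumulated double bonds developed. The transition state should sit roughly midway along the path. The forecaster thought that the alkyne would have to bend at C2 and C3 to reach C4. It judged that this would cost some energy, and that the cyclopropyl group on C4 would add little.

Now the path. What follows is electronic energy at B3LYP-D3(BJ)/def2-SVP in the gas phase wherever nothing else is named, with each barrier counted from the complex of the two partners. Further, by bond order is meant the Wiberg bond order in the IAO basis. Take the three bonds C3-C4, B5-O6 and C1-B5 at a point on the climb. At 49% of the stretch of the path in which the bonds change the electronic energy at B3LYP-D3(BJ)/def2-SVP in the gas phase is 11.7 kcal/mol above the complex of the two partners, with C3-C4 at 2.59 Å (bond order 0.10), B5-O6 at 1.62 Å (0.60), C1-B5 at 1.67 Å (0.79).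

Where does the transition state lie? The transition state comes at 65% of the stretch of the path in which the bonds change. The blind forecast that the transition state would be central holds: judged by how far the bond changes have come at the transition state, 43% on average (under 40% early, over 60% late), the transition state is central; the per cent of the stretch says where it lies on the way, which is another measure.

How high is the barrier? The calculation gives a 17.4 kcal/mol barrier in electronic energy above the complex of the two partners at ωB97M-V/def2-TZVP//B3LYP-D3(BJ)/def2-SVP in the gas phase. For the path itself the climb is a 14.6 kcal/mol barrier in electronic energy above the complex of the two partners at B3LYP-D3(BJ)/def2-SVP in the gas phase. The blind forecast of 17.0 kcal/mol for the barrier in electronic energy above the complex of the two partners at B3LYP-D3(BJ)/def2-SVP in the gas phase lies 2.4 kcal/mol over the calculated value.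

Do the bonds change together or one after the other? Along the path B5-O6 changes before C3-C4, and along the path C1-B5 lags behind B5-O6. Concerning C3-C4 and C1-B5, the blind forecast that C3-C4 would change before C1-B5 along the path stays open: the calculation does not settle it. As to the form of the path, the forecast that the path would run in one stage holds: along the path the bonds change in one stage.

Now look at C1-B5 and C3-C4 once more. At 98% of the stretch of the path in which the bonds change the electronic energy at B3LYP-D3(BJ)/def2-SVP in the gas phase is 14.6 kcal/mol below the complex of the two partners, with C3-C4 at 1.54 Å (bond order 0.93), B5-O6 at 1.36 Å (1.11), C1-B5 at 2.38 Å (0.10). The point at 98% of that stretch is not the path's end: its energy stands 17.0 kcal/mol above the minimum at the product end of the path. Last comes a reaction energy in electronic energy between the minima at the two ends of the path at B3LYP-D3(BJ)/def2-SVP in the gas phase that comes to -31.6 kcal/mol.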